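How high is the barrier of the step `Fc1c(F)c(F)c([C:9]2=[CH:3][CH2:1]S[CH2:6]2)c(F)c1F>>Fc1c(F)c(F)c(-[c:9]2[cH:3][cH:1]s[cH:6]2)c(F)c1F.[H][H]`, and what does its transition state look like?

The forecaster saw the structures, the bonds that change, the level, the medium and the question, and it saw no number of the calculation.

As drawn, from left to right, this step is a loss of dihydrogen from a five-membered ring (a 1,4-elimination across the ring).

Read off the drawing, the ring of the reactant `Fc1c(F)c(F)c([C:9]2=[CH:3][CH2:1]S[CH2:6]2)c(F)c1F` runs from C9 through C3, C1, the sulfur atom and C6 back to C9. C9 and C3 share the ring double bond, and C9 carries the pentafluorophenyl group. C1 and C6 flank the sulfur atom. C1 bears H1 and C6 bears H6, and each of the two carbons holds one further hydrogen that stays in place. H1-C1 and C6-H6 break and H1-H6 forms. The two hydrogens leave as `[H][H]`. Inside the ring, C1-C3 rises to a double bond, C9-C6 rises to a double bond and C3-C9 drops to a single bond. The ring of `Fc1c(F)c(F)c(-[c:9]2[cH:3][cH:1]s[cH:6]2)c(F)c1F` is the result, with the pentafluorophenyl group on C9.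

The forecaster reasoned that H1-C1 and C6-H6 were strong bonds and that the developing H1-H6 bond was weak. It reasoned that the newly aromatic ring would help repay the cost of breaking them. It thought that the sulfur atom would help a little by spreading charge across the ring. It judged that the pentafluorophenyl group on C9 was remote and would change the barrier only slightly. From that balance the forecaster inferred a figure for the barrier. The forecaster expected H1-C1 and C6-H6 to be clearly stretched at the transition state. It reasoned that C6-H6 would be marginally longer than H1-C1 because the developing delocalisation would be slightly better supported beside the aryl-bearing carbon. It concluded that the transition state would sit near the middle of the path.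

Now the calculation. Unless something else is named, an energy here is an electronic energy at ωB97M-V/def2-TZVP on geometries from B3LYP-D3(BJ)/def2-SVP in the gas phase and a barrier is counted from the minimum at the reactant end of the path. The whole step carries a 13.6 kcal/mol reaction energy at ωB97M-V/def2-TZVP//B3LYP-D3(BJ)/def2-SVP in the gas phase, in electronic energy, between the minima at the two ends of the path. For the climb to the transition state, the calculation gives a barrier of 62.4 kcal/mol at ωB97M-V/def2-TZVP//B3LYP-D3(BJ)/def2-SVP in the gas phase, in electronic energy, above the minimum at the reactant end of the path. The blind forecast of 47.0 kcal/mol for the barrier in electronic energy above the minimum at the reactant end of the path at ωB97M-V/def2-TZVP//B3LYP-D3(BJ)/def2-SVP in the gas phase lies 15.4 kcal/mol under the calculated value.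

The geometry comes next, beginning with the bond at C1. The optimised reactant has an H1-C1 distance of 1.10 Å at the reactant end of the path. In the saddle-point structure the calculation locates an H1-C1 distance of 1.55 Å at the transition state. The forecast of 1.44 Å for H1-C1 is 0.11 Å shorter than the calculated value.

The bond at C6 is the other one to ask about. Its starting value is a C6-H6 distance of 1.10 Å at the reactant end of the path. The transition state has a C6-H6 distance of 1.53 Å at the transition state. The forecast of 1.47 Å for C6-H6 is 0.06 Å shorter than the calculated value and counts as a hit. Side by side, H1-C1 at the transition state, 1.55 Å, and C6-H6, 1.53 Å, are about the same. The bond being made comes third: the transition state has an H1-H6 distance of 1.03 Å at the transition state. The finished molecule has an H1-H6 distance of 0.76 Å at the product end of the path.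

The bond orders are of Wiberg's kind, in the IAO basis and the charges are IAO charges, at B3LYP-D3(BJ)/def2-SVP. On this scale the transition state carries an H1-C1 bond order of 0.44 at the transition state, a C6-H6 bond order of 0.46 and an H1-H6 bond order of 0.44. Within the ring it has a C1-C3 bond order of 1.29 and a C9-C6 bond order of 1.23, beside a C3-C9 bond order of 1.54.

The departing hydrogens can be read through their charges. The calculation starts from H1 with a charge of 0.15 e at the reactant end of the path, and the saddle point has H1 with a charge of 0.01 e at the transition state. The partner atom starts as H6 with a charge of 0.15 e at the reactant end of the path, and the saddle point has H6 with a charge of 0.02 e at the transition state.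

What of the timing? Along the path the bonds change in one stage, and along the path H1-C1 and C6-H6 change together.

How far have the bonds come at the transition state? H1-C1 has covered 53% of the way to its product bond order at the transition state, and C6-H6 has covered 51% of the way to its product bond order. H1-H6 has covered 44% of the way to its product bond order. On average the three forming and breaking bonds stand at 49% of their change in bond order, with a synchronicity of 0.95 at the transition state. The blind forecast that the transition state would be central holds: the transition state is central.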